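`C[Si](C)(C)[C:9](C)=[N+:6]=[N-:1].Cl[C:2]#[CH:5]`

The diazo carbon C9 of `C[C:9](=[N+:6]=[N-:1])[Si](C)(C)C` carries a methyl group and a trimethylsilyl group, and it is bonded to N6, which is bonded to the terminal N1. In `[CH:5]#[C:2]Cl` the chlorine sits on C2, while C5 bears hydrogen. The step as drawn is `C[Si](C)(C)[C:9](C)=[N+:6]=[N-:1].Cl[C:2]#[CH:5]>>C[Si](C)(C)[C@:9]1(C)[N:6]=[N:1][C:2](Cl)=[CH:5]1`. The step drawn here, read from left to right, is a 1,3-dipolar cycloaddition of a diazo compound to an alkyne. Two bonds form, C9-C5 and N1-C2, and they close a ring of five atoms in which C9 is saturated. C5-C2 is drawn as a triple bond on the left and as a double bond on the right, and C9-N6 goes from a double bond to a single bond.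

The forecaster reasoned that alkyl and silyl groups make the diazo compound an electron-rich dipole, which would lower the barrier toward an electron-poor alkyne. Chlorine was expected to activate the alkyne only modestly. The trimethylsilyl group beside the forming C9-C5 bond should add to the cost of approach. The two alkyne carbons should also have to bend considerably. The forecaster thought that turning pi bonding into two sigma bonds would release much energy. The step was expected to be exothermic, but the saturated C9 should keep the gain short of that for a pyrazole with no saturated ring atom.

The height of the climb comes next. What follows is electronic energy at ωB97M-V/def2-TZVP on geometries from B3LYP-D3(BJ)/def2-SVP in the gas phase wherever nothing else is named, with each barrier counted from the separated molecules. The calculation gives a barrier of 14.2 kcal/mol in electronic energy above the separated molecules at ωB97M-V/def2-TZVP//B3LYP-D3(BJ)/def2-SVP in the gas phase. The blind forecast of 14.0 kcal/mol for the barrier in electronic energy above the separated molecules at ωB97M-V/def2-TZVP//B3LYP-D3(BJ)/def2-SVP in the gas phase came out 0.2 kcal/mol too low, which counts as a hit.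

Bare electronic energy is only the first kind of energy to consider. Zero-point energy is the vibrational energy that a molecule retains even in its lowest vibrational state. With this term included, the saddle point stands at a barrier of 15.0 kcal/mol in electronic energy with zero-point energy above the separated molecules at ωB97M-V/def2-TZVP//B3LYP-D3(BJ)/def2-SVP in the gas phase. Enthalpy is the next kind, with a barrier of 14.2 kcal/mol in enthalpy above the separated molecules at ωB97M-V/def2-TZVP//B3LYP-D3(BJ)/def2-SVP in the gas phase. Free energy then brings a barrier of 27.6 kcal/mol in free energy (harmonic, 1 atm) above the separated molecules at ωB97M-V/def2-TZVP//B3LYP-D3(BJ)/def2-SVP in the gas phase. The treatment of the low modes gives a barrier of 27.2 kcal/mol in free energy (low modes after Grimme, 1 atm) above the separated molecules at ωB97M-V/def2-TZVP//B3LYP-D3(BJ)/def2-SVP in the gas phase. A change of standard state leads to a barrier of 25.3 kcal/mol in free energy (low modes after Grimme, 1 M) above the separated molecules at ωB97M-V/def2-TZVP//B3LYP-D3(BJ)/def2-SVP in the gas phase.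

The second starting point is the complex that the two partners form. Counted from there, the path shows a barrier of 17.3 kcal/mol in electronic energy above the complex of the two partners at ωB97M-V/def2-TZVP//B3LYP-D3(BJ)/def2-SVP in the gas phase. The same zero gives a barrier of 19.0 kcal/mol in free energy (low modes after Grimme, 1 atm) above the complex of the two partners at ωB97M-V/def2-TZVP//B3LYP-D3(BJ)/def2-SVP in the gas phase. Counted from the complex of the two partners the barrier in electronic energy at B3LYP-D3(BJ)/def2-SVP in the gas phase is 4.9 kcal/mol higher than counted from the separated molecules. One caution: in a basis of this size each partner borrows the other's basis functions once the two are close, which lowers the complex and the transition state by a few kcal/mol against the separated molecules (basis-set superposition).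

The path ends in the ring `C[C@]1([Si](C)(C)C)C=C(Cl)N=N1`. The path has a -62.2 kcal/mol reaction energy in electronic energy between the minima at the two ends of the path at ωB97M-V/def2-TZVP//B3LYP-D3(BJ)/def2-SVP in the gas phase. The same path also has a -57.8 kcal/mol reaction energy in electronic energy between the minima at the two ends of the path at B3LYP-D3(BJ)/def2-SVP in the gas phase. The two sides have a -65.3 kcal/mol reaction energy in electronic energy between the separate, relaxed molecules of the two sides at ωB97M-V/def2-TZVP//B3LYP-D3(BJ)/def2-SVP in the gas phase. The blind forecast of -45.0 kcal/mol for the reaction energy in electronic energy between the separate, relaxed molecules of the two sides at ωB97M-V/def2-TZVP//B3LYP-D3(BJ)/def2-SVP in the gas phase came out 20.3 kcal/mol too high.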